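One group changes, and one only. The partner `FC(F)(F)[N:8]=[CH2:3]` carries a trifluoromethyl group on N8. The partner `N#CC[N:8]=[CH2:3]` carries a cyanomethyl group on that same atom. The other partner, `C[N-:1][N+:2]#[C:5]c1cccc(C#N)c1`, is identical in both reactions.

I write out the reaction of the trifluoromethyl member: `C[N-:1][N+:2]#[C:5]c1cccc(C#N)c1.FC(F)(F)[N:8]=[CH2:3]>>C[N:1]1[N:2]=[C:5](c2cccc(C#N)c2)[N:8](C(F)(F)F)[CH2:3]1`. The cyanomethyl member is drawn alike: `C[N-:1][N+:2]#[C:5]c1cccc(C#N)c1.N#CC[N:8]=[CH2:3]>>C[N:1]1[N:2]=[C:5](c2cccc(C#N)c2)[N:8](CC#N)[CH2:3]1`. I read the bonds off the drawing. C5 bonds to N8. N1 bonds to C3. Two bonds form, N8-C3 drops to a single bond, and N2-C5 drops from a triple to a double bond. The ring of the product holds five atoms: N1, N2, C5, N8 and C3. Now I place the varied group. It stands directly on N8, an atom that gains a bond.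

That leaves three open questions. How high is the barrier in each member? What happens at N8 and at C5, its new bonding partner? Does the change reach N1-C3 as well?

The barrier comes now, and energies need a convention. Energies are given in electronic energy at ωB97M-V/def2-TZVP//B3LYP-D3(BJ)/def2-SVP in the gas phase and a barrier is counted from the complex of the two partners, unless something else is named. In the calculation, from the trifluoromethyl member to the cyanomethyl member the barrier in electronic energy above the complex of the two partners at ωB97M-V/def2-TZVP//B3LYP-D3(BJ)/def2-SVP in the gas phase goes up by 2.7 kcal/mol, from 3.7 kcal/mol to 6.4 kcal/mol.

I turn to the two transition states and set one member beside the other. Atoms and bonds need a convention too. The charges are IAO charges and the bond orders are of Wiberg's kind, in the IAO basis, at B3LYP-D3(BJ)/def2-SVP. Where do the two saddle points stand on the path? On that, the transition state is early in both members. I also want the progress of the forming bonds and the charge on N1. The two members are about the same in the mean share of their change in bond order that the two forming bonds have made and the charge on N1, all at the transition state. I take that as a finding and go on to the atoms.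

The varied group stands on N8. I start with that atom, the nitrogen end of C5-N8. The charge on N8 at the transition state of the cyanomethyl member, -0.29 e, is more positive than that at the transition state of the trifluoromethyl member, -0.38 e. Now the carbon end of that same bond. The charge on C5 at the transition state of the trifluoromethyl member, 0.10 e, is more positive than that at the transition state of the cyanomethyl member, 0.07 e. Then N1-C3, whose carbon is bonded to N8 in the partner. The charge on C3 at the transition state of the cyanomethyl member, -0.11 e, is more negative than that at the transition state of the trifluoromethyl member, -0.08 e.

How evenly do C5-N8 and N1-C3 change? The synchronicity at the transition state of the cyanomethyl member, 1.00, is larger than that at the transition state of the trifluoromethyl member, 0.73. For one member I can state the position of the two bonds directly: C5-N8 and N1-C3 are about equally far along at the transition state of the cyanomethyl member.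

Now the end of the path. The products are `CN1CN(C(F)(F)F)C(c2cccc(C#N)c2)=N1` and `CN1CN(CC#N)C(c2cccc(C#N)c2)=N1`, each with the ring of five atoms closed. The reaction energy in electronic energy between the minima at the two ends of the path at ωB97M-V/def2-TZVP//B3LYP-D3(BJ)/def2-SVP in the gas phase for the trifluoromethyl member, -58.6 kcal/mol, is higher than that for the cyanomethyl member, -60.2 kcal/mol.

One more look at the barriers, this time at the level of the geometries. The calculation also shows a barrier for the trifluoromethyl member of 3.5 kcal/mol in electronic energy above the complex of the two partners at B3LYP-D3(BJ)/def2-SVP in the gas phase. Beside it stands a barrier for the cyanomethyl member of 5.0 kcal/mol in electronic energy above the complex of the two partners at B3LYP-D3(BJ)/def2-SVP in the gas phase.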